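Question: from the drawn structures alone, how high is the barrier of the acetyl shift in `[H]/N=[C:8](/[N:1]=[C:7](C)C)[C:9](C)=O>>C[C:9](=O)[C:7](C)(C)[N:1]=[C:8]=N`, how long are the two changing carbon-carbon bonds at the transition state, and where does that transition state lie?

The forecaster could see the two structures, the list of bonds that change, and the level and medium of the calculation; it saw no energy, no length and no bond order. The reactant is `[H]/N=[C:8](/[N:1]=[C:7](C)C)[C:9](C)=O`, the product `C[C:9](=O)[C:7](C)(C)[N:1]=[C:8]=N`. In the reactant the acetyl carbon C9 is bonded to C8, and C8 is joined through N1 to C7, which bears two methyl groups. In the product C9 is bonded to C7. Between the two pictures C8-C9 breaks and C9-C7 forms. C9, C8, N1 and C7 are the reacting atoms, so the transition state holds a ring of four atoms.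

The forecaster reasoned that the carbonyl group on C9 would let the migrating carbon keep partial bonding to both C8 and C7. It thought that a ring of four atoms would be costly, and it expected the barrier to reflect that cost. The forecaster argued that the two methyl groups on C7 should leave the new bond longer than the breaking one at the transition state. It reasoned that the imino nitrogen on C8 and the developing cumulene would support the departing side, so that the breaking bond should be moderately stretched. The forecaster judged the product and the reactant to be of like stability, so it expected a central transition state.

Now the calculation. At the saddle point it gives C9-C7 at 2.07 Å and C8-C9 at 2.00 Å at the transition state. For what comes next, by bond order is meant the Wiberg bond order in the IAO basis, by charge the IAO charge, at B3LYP-D3(BJ)/def2-SVP on the data set's geometries. The calculation finds C9-C7 with a bond order of 0.39 at the transition state and C8-C9 with a bond order of 0.36. On each bond's share of its change: C9-C7 has made 41% of its change in bond order, and C8-C9 has made 61% of its change in bond order. The two bonds to N1 appear as C8-N1 with a bond order of 1.48 and C7-N1 with a bond order of 1.23. The charges on the three carbons of the ring come out as a charge of 0.37 e on C9, a charge of 0.19 e on C8 and a charge of 0.06 e on C7.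

The remaining question is the energy, and a convention is needed: unless something else is named, an energy here is an electronic energy at B3LYP-D3/TZVP in the gas phase, and a barrier is counted from the reactant as the data set optimised it on its own. Bond orders and charges are ours, at B3LYP-D3(BJ)/def2-SVP on the geometries of the RGD1 data set; the energies are that set's own, at B3LYP-D3/TZVP; the set assigned the saddle point to this reaction with a trained classifier, and it reports no path followed from it at a DFT level. The calculation gives a 76.7 kcal/mol barrier in electronic energy at B3LYP-D3/TZVP in the gas phase (above the reactant as the data set optimised it on its own). For the two sides it gives a reaction energy of 0.0 kcal/mol in electronic energy at B3LYP-D3/TZVP in the gas phase (between the molecules of the two sides, each as the data set optimised it on its own). The way back has a reverse barrier of 76.7 kcal/mol in electronic energy at B3LYP-D3/TZVP in the gas phase (above the product as the data set optimised it on its own).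

The verdicts, item by item. On the forming bond: the blind forecast of 2.20 Å for C9-C7 at the transition state was 0.13 Å too long, which counts as a hit. On the breaking bond: the forecast of 2.05 Å for C8-C9 was 0.05 Å too long, which counts as a hit. On the position of the saddle point: the blind forecast that the transition state would be central holds: the transition state is central. On the barrier: the blind forecast of 34.0 kcal/mol for the barrier in electronic energy at B3LYP-D3/TZVP in the gas phase (above the reactant as the data set optimised it on its own) was 42.7 kcal/mol too low.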